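You start where the forecaster started: with the structures, the bonds that change, the level, the medium and what was asked. It saw no number of the calculation, so keep your eye on the drawing for now. Here is the reaction, with the reacting atoms labelled: `F/[CH:2]=[CH:1]/[CH:8]=[CH2:7].CN(C)C(=O)C[CH:9]=[O:6]>>CN(C)C(=O)C[C@@H:9]1[CH2:7][CH:8]=[CH:1][C@H:2](F)[O:6]1`.

As drawn, from left to right, this step is a hetero-Diels-Alder reaction of a diene with a heterodienophile. Partner A is `[CH2:7]=[CH:8]/[CH:1]=[CH:2]/F`, which bears C1, C2, C7 and C8, and partner B is `CN(C)C(=O)C[CH:9]=[O:6]`, which bears O6 and C9.

What can you read off the drawing? Two bonds form, C7-C9 and C2-O6, and the product holds a six-membered ring with one oxygen in it. C9-O6 drops to a single bond. In the chain, C7-C8 and C1-C2 drop to single bonds, while C8-C1 rises to a double bond.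

What would someone reason from this alone? The forecaster reasoned that the dimethylamide group was one carbon removed from the carbonyl and could not conjugate with it, which would leave partner B a plain aldehyde. It reasoned that fluorine would push lone-pair density into the chain and enrich the far terminus C7. The forecaster concluded that C7 should be the end to attack the carbonyl carbon C9, while the oxygen should be only a modest nucleophile toward C2. It expected C7-C9 to be the tighter contact at the transition state and C2-O6 to be noticeably longer. The forecaster reasoned that neither partner was strongly activated and that no acid would assist; it expected the barrier to reflect that. The forecaster argued that the loss of the carbon-oxygen pi bond and of the diene conjugation would be only partly repaid at the transition state, and it concluded that this point would stand central on the path.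

Now open the calculation, and begin with geometry. Take the carbon-carbon contact. The optimised structure has C7-C9 at 2.02 Å at the transition state. The forecast of 2.05 Å for C7-C9 turned out 0.03 Å too long, which counts as a hit.

What about the contact to oxygen? Here the computed geometry has C2-O6 at 2.08 Å. The forecast of 2.30 Å for C2-O6 turned out 0.22 Å too long. You can set beside these two distances C7-C9 at 1.53 Å at the product end of the path and C2-O6 at 1.38 Å.

How far along the path does that put the structure? For this you need a yardstick. By bond order is meant the Wiberg bond order in the IAO basis, by charge the IAO charge, at B3LYP-D3(BJ)/def2-SVP. The two new contacts show C7-C9 with a bond order of 0.49 at the transition state and C2-O6 with a bond order of 0.29. C7-C9 has made 49% of its change in bond order, and C2-O6 has made 28% of its change in bond order. On average the two forming bonds stand at 38% of their change in bond order. The blind forecast that the transition state would be central does not hold: this is an early transition state.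

And the rest of the structure? Inside the chain you find C7-C8 with a bond order of 1.40 at the transition state and C1-C2 with a bond order of 1.44, along with C8-C1 with a bond order of 1.41. The carbonyl of partner B has C9-O6 with a bond order of 1.43. The two new contacts combine into a synchronicity of 0.73 at the transition state. What does the whole path look like? Along the path the bonds change in one stage.

Which way has charge moved by this point? Partner A has given up 0.24 e of charge at the transition state, and partner B has taken up 0.24 e of charge at the transition state.

That brings you to the energies. The setting, unless another is named: electronic energy, ωB97X-D/def2-TZVP//B3LYP-D3(BJ)/def2-SVP, the gas phase, with a barrier measured from the separated molecules. Which orbital pair stands closer? The calculation places the HOMO of partner A at -6.5 eV at B3LYP-D3(BJ)/def2-SVP and the LUMO of partner B at -1.3 eV at B3LYP-D3(BJ)/def2-SVP. The gap from the HOMO of partner B to the LUMO of partner A at B3LYP-D3(BJ)/def2-SVP, 5.9 eV, is larger than the gap from the HOMO of partner A to the LUMO of partner B at B3LYP-D3(BJ)/def2-SVP, 5.2 eV.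

For the step as a whole, you have a reaction energy that comes to -34.9 kcal/mol in electronic energy between the separate, relaxed molecules of the two sides at ωB97X-D/def2-TZVP//B3LYP-D3(BJ)/def2-SVP in the gas phase.

And how high is the climb? Split it into what each partner pays and what the contact gives back. The 24.6 kcal/mol of electronic energy to distort partner A, the 16.2 kcal/mol of electronic energy to distort partner B and the electronic interaction energy of -28.2 kcal/mol between them add up to the barrier of 12.6 kcal/mol in electronic energy above the separated molecules at B3LYP-D3(BJ)/def2-SVP in the gas phase. The setting named above then brings you to a barrier of 21.0 kcal/mol in electronic energy above the separated molecules at ωB97X-D/def2-TZVP//B3LYP-D3(BJ)/def2-SVP in the gas phase. The blind forecast of 29.0 kcal/mol for the barrier in electronic energy above the separated molecules at ωB97X-D/def2-TZVP//B3LYP-D3(BJ)/def2-SVP in the gas phase turned out 8.0 kcal/mol too high.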